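`CN(C)C(=O)[C:1](=[CH2:6])[CH2:2][O:5][C:8](C(F)(F)F)=[NH:7]`

The ring of six atoms in which the bonds change runs C1, C2, O5, C8, N7, C6 in this reaction: `CN(C)C(=O)[C:1](=[CH2:6])[CH2:2][O:5][C:8](C(F)(F)F)=[NH:7]>>CN(C)C(=O)[C:1]([CH2:6][NH:7][C:8](C(F)(F)F)=[O:5])=[CH2:2]`. At the saddle point these six lie roughly as in the chair form of cyclohexane, not as in its boat form. In the starting molecule they are an open chain. C6 is a methylene end with a double bond to C1, and C2 is a methylene carbon between C1 and O5. C8 holds O5 by a single bond and N7 by a double bond, and N7 bears one hydrogen. C8 carries the trifluoromethyl group, and C1 carries the dimethylamide group through its carbonyl carbon. The two ends of the chain meet: N7-C6 forms, and O5-C2 breaks in the same step. Around the ring, C8-O5 rises to a double bond, N7-C8 drops to a single bond, C2-C1 rises to a double bond, and C1-C6 drops to a single bond. The product is a secondary amide: N7 now bears C6, O5 is the carbonyl oxygen on C8, and C2 is the new methylene end on C1.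

The numbers of 33 reactions of our own computing, each, as drawn, a [3,3]-sigmatropic rearrangement of an allylic imidate to an amide (the Overman type), stand together on a card (a summary in numbers, counted over reactions of one class) of this reaction's class; without exception they start from an allyl trifluoroacetimidate with a group on the middle carbon, or an (E) or (Z) group on the far end carbon of the allyl part, or an allyl trichloroacetimidate with an (E) group on the far end carbon of the allyl part; where a reaction has more than one path, the card counts the one that passes through a chair-shaped saddle point. Energies are electronic energies at ωB97M-V/def2-TZVP//B3LYP-D3(BJ)/def2-SVP in the gas phase; a barrier counts from the minimum at the reactant end of the path. On the card the middle eight tenths of the barriers run from 27.9 kcal/mol to 38.6 kcal/mol, around a median of 34.1 kcal/mol. For a member left out, the estimate by the others' median lies 3.8 kcal/mol from its calculated barrier on the mean; it comes within two kcal/mol for 33% of the members. The card's estimate for this reaction, made without it, comes to 33.8 kcal/mol. Computed, this reaction's barrier comes to 37.7 kcal/mol. The range of eight in ten of the card's barriers has this one inside it. By 3.9 kcal/mol the estimate is too low: a miss about as large as the card's mean error, 3.8 kcal/mol. At the saddle point, eight of ten of the card's reactions show N7-C6 at 2.18 Å to 2.26 Å; estimate 2.22 Å, calculation 2.18 Å; eight of ten of the card's reactions show O5-C2 at 1.96 Å to 2.05 Å; estimate 2.01 Å, calculation 2.00 Å.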